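Question: in the step `CCC[CH2:9][OH:6].CC(C)(Cl)[CH:2]=[O:8]>>CCC[CH:9]=[O:6].CC(C)(Cl)[CH2:2][OH:8]`, which bonds change, what sits at the reacting atoms, and what does the calculation give for the barrier?

The step drawn here, read from left to right, is an uncatalysed transfer of two hydrogens from an alcohol to a carbonyl group.

The bonds to be made are H9-C2 and H6-O8, and the bonds to be broken are H9-C9 and O6-H6. H9 passes from carbon to carbon, and H6 passes from oxygen to oxygen. The alcohol is a straight chain of four carbons with C9 at its end: C9 carries O6, H9, a second hydrogen and a propyl chain, and O6 carries H6. The carbonyl partner is an aldehyde: C2 carries O8, one hydrogen and a carbon that bears a chlorine atom and two methyl groups. C9-O6 rises to a double bond, and the product from the alcohol is the aldehyde butanal, with one hydrogen left on C9. C2-O8 drops to a single bond, and the product from the aldehyde is an alcohol: C2 now carries two hydrogens, one of them the former H9, and O8 carries the former H6.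

Every barrier is taken from the separated molecules; the geometries are those optimised in the gas phase, and a solvent model enters by single-point energies on them; all barriers rest on electronic energies from B3LYP-D3(BJ)/def2-SVP. From the gas phase to a conductor-like polarizable continuum model of acetonitrile this step's barrier goes from 15.7 kcal/mol to 18.1 kcal/mol, and the shift is +2.4 kcal/mol. Looking at all 249 counted steps of this class, the barrier shifts by a median of +2.4 kcal/mol, in eight of ten steps by +1.7 kcal/mol to +3.0 kcal/mol; this step is one of the counted; it lies within that span. For a further step that belongs to this class, the estimate of the barrier in the conductor-like model of acetonitrile is the value in the gas phase plus 2.4 kcal/mol, plus or minus 0.7 kcal/mol, the farthest that the span runs from its median; the margin speaks of the shift alone and leaves open whether the continuum model is right. Put to this step, the rule gives 15.7 kcal/mol plus 2.4 kcal/mol, or 18.1 kcal/mol: to the tenth the barrier computed in the conductor-like model of acetonitrile; the barrier in the gas phase, left as it is, lies 2.4 kcal/mol from the value computed in the conductor-like model of acetonitrile. B3LYP-D3(BJ)/def2-SVP puts this step's gas-phase barrier too low: on the same geometries ωB97M-V/def2-TZVP gives 24.0 kcal/mol.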